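Take the reactant end of the path and read the structure with me, atom by atom. Here is the whole change as drawn: `CO[C:4](=[CH2:2])[CH-:8][N+:6]#[C:5]c1cccc(C#N)c1>>CO[C:4]1=[CH:8][N:6]=[C:5](c2cccc(C#N)c2)[CH2:2]1`. As drawn, from left to right, this step is a 1,5-electrocyclisation of a C-vinyl nitrile ylide.

On the left you have an open chain. Start at C5: it bears a benzene ring, and that ring carries a cyano group. C5 is triple-bonded to N6, and N6 has a formal positive charge. N6 is joined to C8, a carbon with one hydrogen and a formal negative charge. C8 is joined to C4, which holds a methoxy group and a double bond to C2, the methylene end of the chain.

Now go to the right-hand side. You find a five-membered ring and no formal charges. Compare the two drawings bond by bond. C5-C2 forms, and this is the one new bond. C4-C2 drops to a single bond. C8-C4 rises to a double bond. C5-N6 is drawn triple on the left and double on the right. The methoxy group, the benzene ring and the cyano group are drawn alike on both sides.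

Two conventions for what comes next. By bond order is meant the Wiberg bond order in the IAO basis. What follows is electronic energy at B3LYP-D3(BJ)/def2-SVP in the gas phase, with each barrier counted from the minimum at the reactant end of the path, wherever nothing else is named.

Keep your eye on the two ends of the chain. How far apart do C5 and C2 stand? At 2% of the stretch of the path in which the bonds change, the electronic energy at B3LYP-D3(BJ)/def2-SVP in the gas phase is 9.4 kcal/mol above the minimum at the reactant end of the path, with C5-C2 at 2.75 Å (bond order 0.12).

The path runs in one stage. How high is the barrier? In the calculation the climb comes out as a barrier of 12.1 kcal/mol at B3LYP-D3(BJ)/def2-SVP in the gas phase, in electronic energy, above the minimum at the reactant end of the path, and right beside it stands a barrier of 11.1 kcal/mol at ωB97M-V/def2-TZVP//B3LYP-D3(BJ)/def2-SVP in the gas phase, in electronic energy, above the minimum at the reactant end of the path.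

Where does the transition state lie? Judged by how far the bond change has come at the transition state, 24% (under 40% early, over 60% late), the transition state is early; the per cent of the stretch says where it lies on the way, which is another measure.

Back to C5 and C2. What do these two atoms show further along the stretch? At 29% of the stretch of the path in which the bonds change, the electronic energy at B3LYP-D3(BJ)/def2-SVP in the gas phase is 12.1 kcal/mol above the minimum at the reactant end of the path, with C5-C2 at 2.45 Å (bond order 0.29). At 29% of that stretch the path is not yet at its end: the energy there lies 52.9 kcal/mol above the minimum at the product end of the path. For the step as a whole, the calculation gives a reaction energy of -40.8 kcal/mol at B3LYP-D3(BJ)/def2-SVP in the gas phase, in electronic energy, between the minima at the two ends of the path.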